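The question is what barrier the step `N[CH:9]1[C:1](=O)[CH2:3]1>>N[CH2:9][CH:3]=[C:1]=O` has at each of the three levels of theory used for it, and how far the number differs from level to level.

The amino group sits on C9, a ring carbon that also carries one hydrogen. C9 is bonded to the carbonyl carbon C1 and to the methylene carbon C3, and these three carbons make up a three-membered ring. H3 is one of the two hydrogens on C3, the ring neighbour of the carbon with the amino group. The carbonyl oxygen stays on C1 on both sides of the arrow. On the right of the arrow the ring is gone: C9 is an open-chain methylene carbon bearing the amino group, and the other end of the molecule is a ketene. Comparing the two sides, C9-H3 forms, C3-H3 breaks and C9-C1 breaks, while C3-C1 rises to a double bond. H3 passes from C3 to C9 and the ring opens in the same step. At the saddle point the reacting atoms form a ring of four atoms.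

That saddle point and the minima on both sides were optimised at B3LYP-D3(BJ)/def2-SVP. The other two levels, M06-2X/def2-TZVP and ωB97M-V/def2-TZVP, are single points on those geometries. How high does the saddle point stand above the reactant minimum at each level? What separates the two minima? How far does each single point stand from the geometry's own level?

Unless something else is named, an energy here is an electronic energy at B3LYP-D3(BJ)/def2-SVP in the gas phase, and a barrier is counted from the minimum at the reactant end of the path. For this step the calculation has a barrier of 51.3 kcal/mol in electronic energy above the minimum at the reactant end of the path at B3LYP-D3(BJ)/def2-SVP in the gas phase. The two minima come with a reaction energy in electronic energy between the minima at the two ends of the path at B3LYP-D3(BJ)/def2-SVP in the gas phase that comes to -18.7 kcal/mol.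

Now the single points, one level after the other. The first returns a barrier of 52.7 kcal/mol in electronic energy above the minimum at the reactant end of the path at M06-2X/def2-TZVP//B3LYP-D3(BJ)/def2-SVP in the gas phase. For the two minima it returns a reaction energy in electronic energy between the minima at the two ends of the path at M06-2X/def2-TZVP//B3LYP-D3(BJ)/def2-SVP in the gas phase that comes to -18.7 kcal/mol. In electronic energy in the gas phase, the change from B3LYP-D3(BJ)/def2-SVP to M06-2X/def2-TZVP//B3LYP-D3(BJ)/def2-SVP raises the barrier, counted from the minimum at the reactant end of the path, by 1.4 kcal/mol.

The second single point yields a barrier of 51.2 kcal/mol in electronic energy above the minimum at the reactant end of the path at ωB97M-V/def2-TZVP//B3LYP-D3(BJ)/def2-SVP in the gas phase. Its result for the two minima is a reaction energy in electronic energy between the minima at the two ends of the path at ωB97M-V/def2-TZVP//B3LYP-D3(BJ)/def2-SVP in the gas phase that comes to -18.9 kcal/mol. In electronic energy in the gas phase, the change from B3LYP-D3(BJ)/def2-SVP to ωB97M-V/def2-TZVP//B3LYP-D3(BJ)/def2-SVP moves the barrier, counted from the minimum at the reactant end of the path, by 0.1 kcal/mol, which counts as about the same.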